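Look at the two bonds that change in `c1(CO/N=c2\c3nc[nH]c3[n:5]c[nH]2)ccccc1.C=C[CH2:6][Br:4]>>c1(=N/OCc2ccccc2)/c2nc[nH]c2[n+:5]([CH2:6]C=C)c[nH]1.[Br-:4]`: N5-C6 forms and C6-Br4 breaks. The step is a halide displacement at carbon by the ring nitrogen of a pyridine-type heteroarene. What can you read off the drawing? The substrate is a fused pair of rings, one six-membered and one five-membered. N5 carries no hydrogen in the substrate; C6 is the methylene carbon of the allyl bromide, and Br4 is attached to it. In the product N5 bears the allyl group and a formal positive charge, and Br4 stands alone as bromide.

How high is the barrier of this step? And when you quote "the barrier", which kind of energy do you mean, and from which zero do you count? Let us settle the convention. Throughout, barriers count from the separated molecules, as gas-phase electronic energy, unless said otherwise. A neural network potential named OrbMol v2 provided both geometries and energies. The calculation gives this step a barrier of 29.7 kcal/mol, in electronic energy, above the separate molecules. One starting conformer lies behind the barrier.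

Is that the only number you can quote? Turn now to the kind of energy. In the treatment of low modes after Grimme, each vibration's entropy lies between that of a harmonic oscillator and that of a free rotor, the softer vibrations lying nearer the rotor, while zero-point energy and enthalpy stay harmonic. What does the step look like in free energy? It has a barrier of 43.4 kcal/mol, in free energy (298 K and 1 atm, Grimme's treatment of low modes), above the separated molecules. In free energy, the barrier counted from the separate molecules stands 13.7 kcal/mol above its value in electronic energy.

Now the zero. With two partners you have two zeros on offer: the molecules apart, or the two held as one unit. Take the second zero, and you find a barrier of 33.0 kcal/mol, in electronic energy, above the complex of the two partners. Counting from the two partners' complex instead of the isolated molecules adds 3.3 kcal/mol to the electronic barrier. And the same saddle point in free energy, from that second zero? There you find a barrier of 35.0 kcal/mol, in free energy, above the complex of the two partners. The potential was trained to match ωB97M-V in def2-TZVPD.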